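Let us put the step on the board and read it slowly: `c1ccccc1-c1c(C)c(NC(c2cc(C[N:1](CCC[CH2:9][Br:5])CC(OC)=O)cn3c2nnc3)=O)ccc1>>C(=O)(c1cc(C[N+:1]2([CH2:9]CCC2)CC(=O)OC)cn2c1nnc2)Nc1cccc(-c2ccccc2)c1C.[Br-:5]`. As drawn, the step is a cyclisation in which an amine expels bromide from its own chain.

Looking at these structures, the forecaster thought of N1 attacking C9 from the back and expelling bromide. It expected a five-membered ammonium ring to close, with a neutral molecule becoming an ion pair. It argued that nothing in the gas phase would solvate the developing charges, and that the barrier should suffer for it. Two features should lower the cost. The forecaster thought a five-membered closure would be cheap in entropy, with only a few rotors frozen. Bromide should help as a good, polarizable leaving group. Against this, the forecaster judged N1 to be a somewhat deactivated nucleophile. It reasoned that the ester-bearing methylene and the methylene on the electron-poor ring would both withdraw electron density, and that this would raise the barrier relative to a simple trialkylamine. The forecaster pictured some help for the leaving bromide from nearby polarized hydrogens, but it judged that this contact would lower the barrier only slightly. On the geometry, the forecaster argued that charge separation would be postponed in the gas phase. It concluded that C9-Br5 would have to stretch well past its normal length before an ion pair could be viable. It expected N1-C9 to be fairly short at the transition state. From all this the forecaster inferred one figure for the barrier and one length for each of the two bonds.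

Now we turn to the calculation. Energies are gas-phase free energy (298 K, 1 atm, low modes treated after Grimme), measured from the path's first minimum. The origin of both geometries and energies is OrbMol v2 (a neural network potential).

How high is the barrier? The computation returns a 32.7 kcal/mol barrier. The blind forecast of 25.0 kcal/mol for the barrier ended up 7.7 kcal/mol too low. Next to it we write a 9.2 kcal/mol reaction energy from start to end of the path, the products lying together as an ion pair. The path began from a single starting conformer.

Now the geometry. C9-Br5 breaks in this step. We begin with C9-Br5 at 1.95 Å at the start of the path. Beside it stands a C9-Br5 distance of 2.55 Å at the saddle point. The guess of 2.60 Å for C9-Br5 turned out 0.05 Å too long. GFN2-xTB provided the Wiberg bond orders. On that scale the two changing bonds show C9-Br5 with a bond order of 0.52 at the saddle and N1-C9 with a bond order of 0.35.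

N1-C9 is the new bond. We write down an N1-C9 distance of 1.53 Å in the path's last minimum. Beside that we place an N1-C9 distance of 2.00 Å at the saddle. The forecast of 2.05 Å for N1-C9 was 0.05 Å too long. The potential imitates ωB97M-V in def2-TZVPD. The uphill reaction energy belongs to the gas phase. A polar solvent stabilises the ammonium and bromide ions, and there such a ring closure runs downhill.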